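Start with what the drawing alone can vouch for. The methyl member is `C/[CH:5]=[CH:7]/C.O=[N+]([O-])c1ccc([C:2](=[O:8])[O:10][OH:4])cc1>>C[C@@H:5]1[C@@H:7](C)[O:4]1.O=[N+]([O-])c1ccc([C:2]([OH:8])=[O:10])cc1`. The alkene `C/[CH:5]=[CH:7]/C` carries a methyl group on C5 and a methyl group on C7, and its partner is the peroxy acid `[O:8]=[C:2]([O:10][OH:4])c1ccc([N+](=O)[O-])cc1`, with a nitro group on the ring. In the cyano member the alkene is `C/[CH:5]=[CH:7]/C#N`: C5 keeps its methyl group, and the group on C7 is now a cyano group. The peroxy acid stays as it was. The drawing also fixes which bonds must change: C5-O4, C7-O4 and H4-O8 form, while O4-H4 and O4-O10 break, and C5-C7 drops to a single bond. The group that varies therefore sits directly on a reacting atom.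

What might that swap do? The forecaster reasoned that the alkene would act as the nucleophile toward the peroxide oxygen. It thought that two methyl groups would make the oxygen transfer easy. The forecaster argued that a cyano group would drain density from the alkene and lower its pi orbital. The forecaster expected the methyl member to have the lower barrier, and it guessed a figure for the gap.

The level is ωB97M-V/def2-TZVP//B3LYP-D3(BJ)/def2-SVP in the gas phase, the energies are given in electronic energy and a barrier is counted from the separated molecules, unless something else is named. On the direction of the effect, the blind forecast that the methyl member would have the lower barrier holds: the barrier in electronic energy above the separated molecules at ωB97M-V/def2-TZVP//B3LYP-D3(BJ)/def2-SVP in the gas phase for the cyano member, 26.9 kcal/mol, is higher than that for the methyl member, 18.0 kcal/mol. The blind forecast of 6.0 kcal/mol for the gap by which the methyl member would lie below the other, both barriers taken in electronic energy above the separated molecules at ωB97M-V/def2-TZVP//B3LYP-D3(BJ)/def2-SVP in the gas phase, came out 2.9 kcal/mol too small. The barrier in electronic energy above the separated molecules at ωB97M-V/def2-TZVP//B3LYP-D3(BJ)/def2-SVP in the gas phase of the cyano member lies 8.9 kcal/mol above that of the methyl member.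

Two barriers say nothing yet about how each transition state is built, and that has to be known next. Throughout what comes, by bond order is meant the Wiberg bond order in the IAO basis, at B3LYP-D3(BJ)/def2-SVP. The varied group stands on C7, so begin by asking about C7-O4, the bond at that carbon, and then about H4-O8 and O4-O10. The two members are about the same in the share of its change in bond order that C7-O4 has made, the share of its change in bond order that H4-O8 has made, the share of its change in bond order that O4-O10 has made and the synchronicity, all at the transition state. What of C5-O4, at the other alkene carbon, which carries a methyl group in both members? The share of its change in bond order that C5-O4 has made at the transition state of the methyl member, 29%, is smaller than that at the transition state of the cyano member, 43%. And how far has O4-H4 gone? The share of its change in bond order that O4-H4 has made at the transition state of the methyl member, 6%, is smaller than that at the transition state of the cyano member, 13%.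

Now take each member on its own. C5-O4 and C7-O4 are about equally far along at the transition state of the methyl member, and at the transition state of the methyl member, O4-H4 is less advanced than C5-O4. Turning to the cyano member, C5-O4 is further along than O4-H4 at the transition state of the cyano member, and at the transition state of the cyano member, O4-O10 and C5-O4 are about equally far along. How far has the whole set of bonds moved? On average the several forming and breaking bonds stand at 24% of their change in bond order at the transition state of the methyl member, and on average the several forming and breaking bonds stand at 29% of their change in bond order at the transition state of the cyano member. The transition state is early in both members.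

Where does the step end? Each member arrives at a three-membered ring, `C[C@H]1O[C@@H]1C` for the methyl member and `C[C@@H]1O[C@H]1C#N` for the cyano member, beside the acid `O=C(O)c1ccc([N+](=O)[O-])cc1`. The reaction energy in electronic energy between the separate, relaxed molecules of the two sides at ωB97M-V/def2-TZVP//B3LYP-D3(BJ)/def2-SVP in the gas phase for the cyano member, -47.1 kcal/mol, is higher than that for the methyl member, -53.7 kcal/mol.

Does the barrier go along with the progress of C5-O4 at the transition state?

In this pair the lower barrier in electronic energy above the separated molecules at ωB97M-V/def2-TZVP//B3LYP-D3(BJ)/def2-SVP in the gas phase goes with the smaller share of its change in bond order that C5-O4 has made at the transition state.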